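How much energy does it take to close a new ring between these two small molecules? Here is the step as drawn: `C1C[N+:5]([O-:8])=[CH:4]C1.[CH2:1]=[O:9]>>C1C[N:5]2[O:8][CH2:1][O:9][C@H:4]2C1`. The step drawn here, read from left to right, is a 1,3-dipolar cycloaddition of a nitrone to a carbonyl group. Partner A is `[O-:8][N+:5]1=[CH:4]CCC1`, which bears C4, N5 and O8, and partner B is `[CH2:1]=[O:9]`, which bears C1 and O9.

Look at partner A. It is a five-membered ring in which a positively charged N5 carries the negatively charged O8 and is double-bonded to C4. The other three ring atoms are plain methylene carbons, so no substituent sits on or next to the reacting atoms. Partner B is a single carbon-oxygen double bond, C1 to O9, with two hydrogens on C1.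

What has to happen? Two bonds form, C4-O9 and O8-C1. C4-N5 drops to a single bond, and so does O9-C1. The product holds a new five-membered ring of C4, N5, O8, C1 and O9, which shares N5 and C4 with the old ring. That leaves you three questions. What does the saddle point look like? Which partner gives electrons to the other? And what does it cost to bend each partner into shape?

Start with the geometry. The path runs in one stage. At the transition state the reacting atoms form a ring of five atoms, with 2.00 Å for C4-O9 and 1.78 Å for O8-C1 at the transition state. This structure has a single imaginary frequency of 427i cm-1.

How far have the new bonds come? By bond order is meant the Wiberg bond order in the IAO basis, by charge the IAO charge, at B3LYP-D3(BJ)/def2-SVP. The calculation finds C4-O9 with a bond order of 0.34 at the transition state and O8-C1 with a bond order of 0.55. In terms of progress, C4-O9 has covered 35% of the way to its product bond order, and O8-C1 has covered 53% of the way to its product bond order. And the bonds inside each partner? Here you find C4-N5 with a bond order of 1.40, O9-C1 with a bond order of 1.42 and O8-N5 with a bond order of 1.11. Where does that place the structure on the path? On average the two forming bonds stand at 44% of their change in bond order, and the saddle point is central.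

Energies enter the argument now. The level is ωB97M-V/def2-TZVP//B3LYP-D3(BJ)/def2-SVP in the gas phase and the energies are given in electronic energy, unless something else is named; a barrier is counted from the complex of the two partners.

Which partner gives electrons? Compare the two possible orbital pairings: the gap from the HOMO of partner B to the LUMO of partner A at B3LYP-D3(BJ)/def2-SVP, 7.0 eV, is larger than the gap from the HOMO of partner A to the LUMO of partner B at B3LYP-D3(BJ)/def2-SVP, 4.5 eV. Now look at the charges: partner A has given up 0.21 e of charge at the transition state, and partner B has taken up 0.21 e of charge at the transition state.

What does the shape cost? Bending the ring partner takes its toll first, with 19.3 kcal/mol of electronic energy to distort partner A into its transition-state shape at B3LYP-D3(BJ)/def2-SVP in the gas phase. Partner B needs 12.6 kcal/mol of electronic energy to distort partner B into its transition-state shape at B3LYP-D3(BJ)/def2-SVP in the gas phase. Against these costs stands an electronic interaction energy of -33.0 kcal/mol between the two distorted partners at the transition state at B3LYP-D3(BJ)/def2-SVP in the gas phase.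

So how high is the step? The calculation arrives at a barrier of 8.1 kcal/mol in electronic energy above the complex of the two partners at ωB97M-V/def2-TZVP//B3LYP-D3(BJ)/def2-SVP in the gas phase. And where does the step end? The path finishes with a reaction energy of -17.4 kcal/mol in electronic energy between the minima at the two ends of the path at ωB97M-V/def2-TZVP//B3LYP-D3(BJ)/def2-SVP in the gas phase.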